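The bonds to be made and broken stand in the labels of `C[Si](C)(C)O/[C:2]([C:9](C)=[O:1])=[C:6](\C)[CH3:5]>>C[Si](C)(C)O/[C:2](=[C:9](\C)[OH:1])[C:6](C)=[CH2:5]`: H5-O1 forms and H5-C5 breaks. The step drawn here, read from left to right, is a [1,5] sigmatropic shift of hydrogen from a methyl group, cis to the carbonyl group, to the oxygen of an enone or enal, giving a dienol.

What has to be known before any energy is named? The structures come first. H5 begins on C5, the carbon of one of the two methyl groups on C6, and it ends on O1, the carbonyl oxygen on C9. C6 is doubly bonded to C2, and C2, which carries the trimethylsilyloxy group, is joined to C9. Moving one hydrogen is the smaller part of the drawn change, and the skeleton has to be read as well. C5-C6 rises to a double bond, and C2-C9 rises to a double bond. C6-C2 drops to a single bond, and C9-O1 drops to a single bond. In the drawn product, C9 carries the new hydroxyl group and C5 is a methylene end.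

Drawings give no heights, though. What does the passage of H5 from C5 to O1 cost, and how much does the figure depend on the level asked? The saddle point and the minima on both sides were optimised at B3LYP-D3(BJ)/def2-SVP, and every other level here is a single point on those structures. The level is B3LYP-D3(BJ)/def2-SVP in the gas phase, the energies are given in electronic energy and a barrier is counted from the reactant at its lowest located minimum, unless something else is named.

What height does the geometry's own level report? The calculation finds a 28.3 kcal/mol barrier at B3LYP-D3(BJ)/def2-SVP in the gas phase, in electronic energy, above the reactant at its lowest located minimum. Is that figure a property of the step, or of the level that produced it? Only other levels can tell. The first single point supplies a 31.1 kcal/mol barrier at M06-2X/6-311+G(d,p)//B3LYP-D3(BJ)/def2-SVP in the gas phase, in electronic energy, above the reactant at its lowest located minimum. The second returns a 31.2 kcal/mol barrier at ωB97X-D/def2-TZVP//B3LYP-D3(BJ)/def2-SVP in the gas phase, in electronic energy, above the reactant at its lowest located minimum.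

A barrier says nothing of the far end of the path. How does the dienol compare with the starting enone? The geometry's own level reports a reaction energy of 13.4 kcal/mol at B3LYP-D3(BJ)/def2-SVP in the gas phase, in electronic energy, between the reactant and the product, each at its lowest located minimum. The first single point brings a reaction energy of 10.9 kcal/mol at M06-2X/6-311+G(d,p)//B3LYP-D3(BJ)/def2-SVP in the gas phase, in electronic energy, between the reactant and the product, each at its lowest located minimum. The second brings a reaction energy of 12.9 kcal/mol at ωB97X-D/def2-TZVP//B3LYP-D3(BJ)/def2-SVP in the gas phase, in electronic energy, between the reactant and the product, each at its lowest located minimum.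

How large is each difference in the barrier, and in which direction, measured from the geometry's own level? For this step, in electronic energy in the gas phase, the change from B3LYP-D3(BJ)/def2-SVP to M06-2X/6-311+G(d,p)//B3LYP-D3(BJ)/def2-SVP raises the barrier, counted from the reactant at its lowest located minimum, by 2.8 kcal/mol. For the second single point, in electronic energy in the gas phase, the change from B3LYP-D3(BJ)/def2-SVP to ωB97X-D/def2-TZVP//B3LYP-D3(BJ)/def2-SVP raises the barrier, counted from the reactant at its lowest located minimum, by 2.9 kcal/mol.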